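`C[CH2:4][OH:8].N#CC[N:3]=[CH2:9]>>C[CH:4]=[O:8].N#CC[NH:3][CH3:9]`

`C[CH2:4][OH:8].CC(C)[N:3]=[CH2:9]>>C[CH:4]=[O:8].CC(C)[NH:3][CH3:9]`

The two reactions shown share their class: either one, taken from left to right as drawn, is an uncatalysed transfer of two hydrogens from an alcohol to an imine.

In both the cyanomethyl member and the isopropyl member, ethanol stands on the left-hand side beside an imine, and acetaldehyde stands on the right-hand side beside a secondary amine. In both, the right-hand side has the bonds H4-C9 and H8-N3, which are absent on the left-hand side, and the bonds H4-C4 and O8-H8 are gone. C4-O8 rises to a double bond and C9-N3 drops to a single bond. The one group changed is the substituent on N3: a cyanomethyl group in the cyanomethyl member, an isopropyl group in the isopropyl member. On each side this group sits directly on N3, an atom whose bonds change. In the cyanomethyl member, one methylene carbon separates the cyano group from N3; in the isopropyl member, two methyl groups stand on the carbon attached to N3.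

Reactants and products keep their gas-phase structures, and the solvent model is applied to these in a single-point calculation; lower means further towards the negative; at 1.0 kcal/mol or less apart, two reaction energies are too close to call; the reaction energies compared are electronic ones, from the single level B3LYP-D3(BJ)/def2-SVP; both reaction energies are defined alike: the difference between the separate, relaxed molecules of the two sides, with the left-hand side subtracted.

The cyanomethyl member has a reaction energy of -12.2 kcal/mol in the gas phase, the isopropyl member one of -9.2 kcal/mol: the cyanomethyl member is lower in reaction energy by 3.0 kcal/mol.

In a conductor-like polarizable continuum model of toluene the cyanomethyl member shows a reaction energy of -12.5 kcal/mol, the isopropyl member one of -9.0 kcal/mol; the two differ by 3.5 kcal/mol, with the cyanomethyl member the lower.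

The difference, the isopropyl member's reaction energy less the cyanomethyl member's, is itself a reaction energy: that of a formal exchange, the isopropyl member's reaction run forwards and the cyanomethyl member's run backwards.

The shifts from the gas phase to the conductor-like model of toluene are -0.3 kcal/mol (the cyanomethyl member) and +0.2 kcal/mol (the isopropyl member); the difference between the two changes by 0.5 kcal/mol, from +3.0 kcal/mol to +3.5 kcal/mol.

Within the class (133 counted pairs from 123 reactions), a reaction energy shifts by 0.3 kcal/mol in the median, a difference by 0.3 kcal/mol (sizes only); eight in ten differences change by 0.5 kcal/mol at most; a lower member can be named in the gas phase in 91 pairs: in the conductor-like model of toluene the same member is lower in 91, the other in none, and the call is too close in none; that count includes this pair.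

If the pair is a new one of this class, the difference in the gas phase serves as the estimate in the conductor-like model of toluene, to within 0.5 kcal/mol eight times out of ten; of the 91 ranked pairs the ranking survives in 91; in this class one reaction energy alone shifts no more than a difference changes: 0.3 kcal/mol against 0.3 kcal/mol in the median; what is measured is the change of medium, not the error of the continuum model.

In this pair the difference changes by 0.5 kcal/mol, within the rule's 0.5 kcal/mol; the ranking is the same both times: the cyanomethyl member lies lower in the gas phase and in the conductor-like model of toluene.

How often such an estimate holds was counted on some computed cases of the class; for further cases it may hold less often.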